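`CCOC(=O)/[C:6](C)=[S+:1]/[O-:9].C[C:8]#[C:4]Br`

Two bonds have to be made, C6-C4 and O9-C8, and no pair of bonded atoms comes apart in the drawing. Written out with its labels, the step is `CCOC(=O)/[C:6](C)=[S+:1]/[O-:9].C[C:8]#[C:4]Br>>CCOC(=O)[C@:6]1(C)[S:1][O:9][C:8](C)=[C:4]1Br`.

The step drawn here, read from left to right, is a 1,3-dipolar cycloaddition of a sulfine (a thiocarbonyl oxide) to an alkyne. This sulfine has two forms, and this step starts from the one with the larger group on carbon across from the oxygen; its barrier and reaction energy count from that form alone.

Take the sulfine first, `CCOC(=O)/[C:6](C)=[S+:1]/[O-:9]`. C6 carries the ester group and a methyl group and is double-bonded to S1. S1 bears a formal positive charge, and O9, bonded to S1, bears a formal negative one. The alkyne `C[C:8]#[C:4]Br` has a triple bond between C4 and C8, with the bromine on C4 and a methyl group on C8.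

C6 is to bond to C4 and O9 to C8, so a ring closes. In `CCOC(=O)[C@:6]1(C)[S:1][O:9][C:8](C)=[C:4]1Br` that ring holds five atoms: C6, S1, O9, C8 and C4. C6-S1 drops to a single bond, and the formal charges on S1 and O9 are gone. C4-C8, a triple bond in the alkyne, stands in the ring as a double bond. C6 keeps its ester group and its methyl group and now has four different neighbours.

The calculation follows these atoms from the reactant end of the path to the product end. The setting, unless another is named: electronic energy, B3LYP-D3(BJ)/def2-SVP, the gas phase, with a barrier measured from the complex of the two partners. By bond order is meant the Wiberg bond order in the IAO basis. The path has a single stage.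

Where along the stretch of changing bonds does the transition state lie? 35% of the stretch of the path in which the bonds change lies before the transition state.

The atoms to watch at that place are the pair C6 and C4 and the pair O9 and C8. 35% of the way along the stretch of the path in which the bonds change, the electronic energy at B3LYP-D3(BJ)/def2-SVP in the gas phase lies 23.3 kcal/mol above the complex of the two partners; C6-C4 measures 2.24 Å (bond order 0.32), O9-C8 measures 2.20 Å (0.27).

How high is the barrier? The climb comes out as a barrier of 23.3 kcal/mol above the complex of the two partners, in electronic energy at B3LYP-D3(BJ)/def2-SVP in the gas phase. Beside it stands a barrier of 30.0 kcal/mol above the complex of the two partners, in electronic energy at ωB97M-V/def2-TZVP//B3LYP-D3(BJ)/def2-SVP in the gas phase.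

Is this transition state early or late, going by the two forming bonds? At the transition state the two forming bonds stand, on average, at 29% of their change in bond order; under 40% counts as early and over 60% as late, so it is early; the per cent of the stretch measures something else, the place on the way.

On the far side of the transition state, look again at the pair C6 and C4 and the pair O9 and C8. 73% of the way along the stretch of the path in which the bonds change, the electronic energy at B3LYP-D3(BJ)/def2-SVP in the gas phase lies 3.8 kcal/mol below the complex of the two partners; C6-C4 measures 1.78 Å (bond order 0.83), O9-C8 measures 1.77 Å (0.75).

At 73% of that stretch the path is not yet at its end: the energy there lies 50.7 kcal/mol above the minimum at the product end of the path. The calculation gives a reaction energy of -54.5 kcal/mol between the minima at the two ends of the path, in electronic energy at B3LYP-D3(BJ)/def2-SVP in the gas phase. A basis as small as def2-SVP describes oxidised sulfur poorly. B3LYP-D3(BJ)/def2-SVP puts this step's reaction energy too low: on the same geometries ωB97M-V/def2-TZVP gives -48.9 kcal/mol.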